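Read as drawn, `CO[c:2]1[cH:4][cH:1]o[cH:5]1` is a five-membered ring whose ring oxygen is flanked by C1 and C5. C5 sits next to C2, the carbon that bears the methoxy group, while C1 sits next to the unsubstituted C4. The partner `C[CH:9]=[O:3]` offers a carbonyl group, C9 carrying a methyl group and a hydrogen. To reach `CO[C:2]1=[CH:4][C@H:1]2O[C@@H:5]1[O:3][C@H:9]2C`, C1-C9 forms and C5-O3 forms. C4-C2 rises to a double bond, and C1-C4, C2-C5 and C9-O3 drop to single bonds. The reacting atoms close a ring of six atoms at the transition state, in the endo arrangement.

From the structures alone, the forecaster reasoned that the five-membered ring would have to give up its cyclic stabilisation to react. This cost was expected both to raise the barrier and to reduce the energy released. The forecaster judged the carbonyl group a poor partner, since a strong pi bond would be traded for two single bonds at little net gain. The methoxy group was expected to help somewhat by raising the occupied frontier orbital of the ring. The forecaster thought that the one-atom oxygen bridge of the bicyclic product would offset part of the gain from the new bonds. A fairly high barrier and a weakly downhill reaction were therefore expected.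

The convention comes before any energy: what follows is electronic energy at ωB97M-V/def2-TZVP on geometries from B3LYP-D3(BJ)/def2-SVP in the gas phase wherever nothing else is named, with each barrier counted from the separated molecules. For this saddle point the calculation gives a 26.1 kcal/mol barrier in electronic energy above the separated molecules at ωB97M-V/def2-TZVP//B3LYP-D3(BJ)/def2-SVP in the gas phase. On the height of the climb, the blind forecast of 28.0 kcal/mol for the barrier in electronic energy above the separated molecules at ωB97M-V/def2-TZVP//B3LYP-D3(BJ)/def2-SVP in the gas phase was 1.9 kcal/mol too high, which counts as a hit. Between the two sides lies a -3.2 kcal/mol reaction energy in electronic energy between the separate, relaxed molecules of the two sides at ωB97M-V/def2-TZVP//B3LYP-D3(BJ)/def2-SVP in the gas phase. The blind forecast of -3.0 kcal/mol for the reaction energy in electronic energy between the separate, relaxed molecules of the two sides at ωB97M-V/def2-TZVP//B3LYP-D3(BJ)/def2-SVP in the gas phase was 0.2 kcal/mol too high, which counts as a hit.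

The same saddle point carries other values when only the level is changed: with the saddle point and the minima on both sides kept as optimised at B3LYP-D3(BJ)/def2-SVP, the barrier in electronic energy above the separated molecules in the gas phase comes to 24.2 kcal/mol at B3LYP-D3(BJ)/def2-SVP, 22.5 kcal/mol at B3LYP-D3(BJ)/6-31G(d), 27.1 kcal/mol at M06-2X/def2-TZVP and 26.1 kcal/mol at ωB97M-V/def2-TZVP. Against the level of the geometry itself, going from B3LYP-D3(BJ)/def2-SVP to B3LYP-D3(BJ)/6-31G(d)//B3LYP-D3(BJ)/def2-SVP, in electronic energy in the gas phase, lowers the barrier, counted from the separated molecules, by 1.7 kcal/mol. In the other direction, going from B3LYP-D3(BJ)/def2-SVP to M06-2X/def2-TZVP//B3LYP-D3(BJ)/def2-SVP, in electronic energy in the gas phase, raises the barrier, counted from the separated molecules, by 2.8 kcal/mol.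

The medium is the remaining variable examined. For acetonitrile, going from the gas phase to a conductor-like polarizable continuum model of acetonitrile at B3LYP-D3(BJ)/def2-SVP, in electronic energy, moves the barrier, counted from the separated molecules, by 0.6 kcal/mol, which counts as about the same, and going from the gas phase to the SMD (solvation model based on density) continuum model of acetonitrile at B3LYP-D3(BJ)/def2-SVP, in electronic energy, moves the barrier, counted from the separated molecules, by 0.1 kcal/mol, which counts as about the same. For toluene, going from the gas phase to a conductor-like polarizable continuum model of toluene at B3LYP-D3(BJ)/def2-SVP, in electronic energy, moves the barrier, counted from the separated molecules, by 0.3 kcal/mol, which counts as about the same, and going from the gas phase to the SMD (solvation model based on density) continuum model of toluene at B3LYP-D3(BJ)/def2-SVP, in electronic energy, moves the barrier, counted from the separated molecules, by 0.1 kcal/mol, which counts as about the same.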